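Before any number is trusted, it pays to see what the drawings alone commit us to. One partner is methyl azide, `C[N:2]=[N+:6]=[N-:5]`: a chain of three nitrogen atoms in which N2 carries the methyl group, N6 sits in the middle with the formal positive charge, and N5 is the terminal atom with the formal negative charge. The other partner is `C=[C:3](C)[NH2:1]`. Here C3 is one end of a carbon-carbon double bond; it carries a methyl group and the amino nitrogen N1, which bears two hydrogen atoms. The product is `C=[C:3](C)[N:2](C)/[N:6]=[N:5]\[NH2:1]`.

Comparing the two sides atom by atom gives the list of changes. N1-N5 forms, which ties the amino group to the terminal nitrogen of the azide. N2-C3 forms, which puts the methyl-bearing nitrogen on the vinylic carbon. C3-N1 breaks. The amino group thus leaves C3 and ends on N5, while the three-nitrogen chain is inserted between them. The atoms N1, N5, N6, N2 and C3 are joined in a loop by these changes, and at the transition state the reacting atoms form a ring of five atoms. The carbon-carbon double bond is drawn the same on both sides.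

What do the drawings leave open? Three things have to be known. Do the bonds change in one go or in sequence? Where on the path does the top of the climb lie? And how high is it?

To speak about how far a bond has come, a yardstick is needed: charges are IAO charges and bond orders are Wiberg bond orders in the IAO basis. An energy needs a convention as well: barriers are counted from the complex of the two partners; unless something else is named they are given in electronic energy, in the gas phase, at B3LYP-D3(BJ)/def2-SVP.

The sequence is the thing to settle at the start of the walk. As computed, along the path N2-C3 lags behind N1-N5. The same question has to be put for the bond to the departing amino group, and there along the path N1-N5 changes before C3-N1.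

A statement of order is only as good as the structures that carry it, so a look into the middle of the path is called for. What to inspect there is the amino nitrogen N1, which has one partner to let go and another to take up, and the gap between N2 and C3. In the calculation, 50% into the stretch of the path in which the bonds change, the electronic energy at B3LYP-D3(BJ)/def2-SVP in the gas phase stands at 56.5 kcal/mol above the complex of the two partners; N1-N5 is 1.51 Å long (bond order 0.90), N2-C3 is 1.97 Å long (0.32), C3-N1 is 1.53 Å long (0.86).

How much further is it to the top? On this path the transition state lies at 60% of the stretch of the path in which the bonds change. The height of the climb comes out as a barrier of 59.2 kcal/mol in electronic energy above the complex of the two partners at B3LYP-D3(BJ)/def2-SVP in the gas phase. A sceptic asks whether this height hangs on one functional alone; the second treatment on the same geometries yields a barrier of 56.9 kcal/mol in electronic energy above the complex of the two partners at ωB97M-V/def2-TZVP//B3LYP-D3(BJ)/def2-SVP in the gas phase.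

What remains is the product end. There the thing to check is whether N1 still has any hold on C3, and how the two new contacts stand: 99% into the stretch of the path in which the bonds change, the electronic energy at B3LYP-D3(BJ)/def2-SVP in the gas phase stands at 24.2 kcal/mol above the complex of the two partners; N1-N5 is 1.39 Å long (bond order 1.10), N2-C3 is 1.47 Å long (0.96), C3-N1 is 2.37 Å long (0.04).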